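The azide `C[Si](C)(C)[N:4]=[N+:7]=[N-:3]` carries a trimethylsilyl group on N4, the nitrogen bonded to silicon; N7 is the central nitrogen, and N3 is the terminal one, which bears no substituent. In the alkyne `[CH:8]#[C:2]c1ncco1`, C2 bears an oxazole ring, attached through the ring carbon that lies between oxygen and nitrogen, while C8 is the terminal carbon and carries a hydrogen. The step as drawn is `C[Si](C)(C)[N:4]=[N+:7]=[N-:3].c1coc([C:2]#[CH:8])n1>>C[Si](C)(C)[n:4]1[n:7][n:3][c:2](-c2ncco2)[cH:8]1`.

As drawn, from left to right, this step is a 1,3-dipolar cycloaddition of an azide to an alkyne.

The two new bonds are N4-C8 and N3-C2. They join the silicon-bearing nitrogen to the hydrogen-bearing carbon, and the terminal nitrogen to the carbon bearing the oxazole ring. The product `C[Si](C)(C)[n:4]1[cH:8][c:2](-c2ncco2)[n:3][n:7]1` contains a five-membered ring made of N4, N7, N3, C2 and C8, with the silyl group on N4 and the oxazole ring on C2. At the saddle point, the reacting atoms form a ring of five atoms. This saddle point and the minima on both sides were optimised at B3LYP-D3(BJ)/def2-SVP in the gas phase, and every other level here is a single point on those structures. How high is the barrier at each level, what is the reaction energy at each, and how far does each barrier lie from that of the geometry's own level?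

As a convention, energies are given in electronic energy at B3LYP-D3(BJ)/def2-SVP in the gas phase and a barrier is counted from the separated molecules, unless something else is named. The geometry's own level yields a 15.8 kcal/mol barrier at B3LYP-D3(BJ)/def2-SVP in the gas phase, in electronic energy, above the separated molecules. The single points begin with a 14.8 kcal/mol barrier at B3LYP-D3(BJ)/6-31G(d)//B3LYP-D3(BJ)/def2-SVP in the gas phase, in electronic energy, above the separated molecules. The second single point brings a 15.3 kcal/mol barrier at PBE0-D3(BJ)/def2-SVP//B3LYP-D3(BJ)/def2-SVP in the gas phase, in electronic energy, above the separated molecules. The third yields an 18.7 kcal/mol barrier at M06-2X/6-31G(d)//B3LYP-D3(BJ)/def2-SVP in the gas phase, in electronic energy, above the separated molecules. The fourth gives a 20.8 kcal/mol barrier at ωB97X-D/6-311+G(d,p)//B3LYP-D3(BJ)/def2-SVP in the gas phase, in electronic energy, above the separated molecules.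

Now the reaction energies, in the same order of levels. The geometry's own level yields a -70.8 kcal/mol reaction energy at B3LYP-D3(BJ)/def2-SVP in the gas phase, in electronic energy, between the separate, relaxed molecules of the two sides. The first single point brings a -72.3 kcal/mol reaction energy at B3LYP-D3(BJ)/6-31G(d)//B3LYP-D3(BJ)/def2-SVP in the gas phase, in electronic energy, between the separate, relaxed molecules of the two sides. Next comes a -80.0 kcal/mol reaction energy at PBE0-D3(BJ)/def2-SVP//B3LYP-D3(BJ)/def2-SVP in the gas phase, in electronic energy, between the separate, relaxed molecules of the two sides. The third single point yields a -76.9 kcal/mol reaction energy at M06-2X/6-31G(d)//B3LYP-D3(BJ)/def2-SVP in the gas phase, in electronic energy, between the separate, relaxed molecules of the two sides. The fourth gives a -73.1 kcal/mol reaction energy at ωB97X-D/6-311+G(d,p)//B3LYP-D3(BJ)/def2-SVP in the gas phase, in electronic energy, between the separate, relaxed molecules of the two sides.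

What remains is the shift of each barrier, level by level. For the first single point, with B3LYP-D3(BJ)/def2-SVP as the reference, B3LYP-D3(BJ)/6-31G(d)//B3LYP-D3(BJ)/def2-SVP moves the barrier, counted from the separated molecules, by no more than 1.0 kcal/mol, in electronic energy in the gas phase: the two values count as about the same. For the second, with B3LYP-D3(BJ)/def2-SVP as the reference, PBE0-D3(BJ)/def2-SVP//B3LYP-D3(BJ)/def2-SVP moves the barrier, counted from the separated molecules, by no more than 0.5 kcal/mol, in electronic energy in the gas phase: the two values count as about the same. For the third, with B3LYP-D3(BJ)/def2-SVP as the reference, M06-2X/6-31G(d)//B3LYP-D3(BJ)/def2-SVP gives a barrier, counted from the separated molecules, that is 2.9 kcal/mol higher, in electronic energy in the gas phase. For the fourth, with B3LYP-D3(BJ)/def2-SVP as the reference, ωB97X-D/6-311+G(d,p)//B3LYP-D3(BJ)/def2-SVP gives a barrier, counted from the separated molecules, that is 5.0 kcal/mol higher, in electronic energy in the gas phase.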